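The three-atom partner `[CH:2]#[N+:9][O-:3]` carries a hydrogen on C2, a formal positive charge on N9 and a formal negative charge on O3; C2 and N9 are drawn with a triple bond. The other partner, `CO[C:5]1=[CH:7]CCC1=O`, is a five-membered carbocycle with a ketone. Its ring double bond joins C5 and C7. C5 bears a methoxy group and is the direct neighbour of the carbonyl carbon, while C7 bears one hydrogen and is joined to a ring methylene group. In the product `CO[C@@:5]12C(=O)CC[C@@H:7]1[CH:2]=[N:9][O:3]2` the ends of the three-atom unit are attached to the two alkene carbons: C2-C7 forms and O3-C5 forms. C2-N9 drops to a double bond and C7-C5 drops to a single bond. C5 thus ends up as a carbon with four substituents other than hydrogen, two of them oxygen atoms, and C7 keeps its hydrogen. At the saddle point the reacting atoms C2, N9, O3, C5 and C7 form a ring of five atoms. All stationary points of this step were optimised at B3LYP-D3(BJ)/def2-SVP in the gas phase; every other level named below is a single point on those structures. How high is the barrier at the level of the optimisation, and what does each of the other levels give for it? By way of convention, energies are given in electronic energy at B3LYP-D3(BJ)/def2-SVP in the gas phase, unless something else is named, and a barrier is counted from the separated molecules. For the climb to the saddle point the calculation yields a barrier in electronic energy above the separated molecules at B3LYP-D3(BJ)/def2-SVP in the gas phase that comes to 6.1 kcal/mol. The addition as a whole comes with a reaction energy in electronic energy between the separate, relaxed molecules of the two sides at B3LYP-D3(BJ)/def2-SVP in the gas phase that comes to -39.1 kcal/mol. The same functional with another basis set comes next, and the result is a barrier in electronic energy above the separated molecules at B3LYP-D3(BJ)/def2-TZVP//B3LYP-D3(BJ)/def2-SVP in the gas phase that comes to 9.9 kcal/mol. As for the shift, in electronic energy in the gas phase, the change from B3LYP-D3(BJ)/def2-SVP to B3LYP-D3(BJ)/def2-TZVP//B3LYP-D3(BJ)/def2-SVP raises the barrier, counted from the separated molecules, by 3.8 kcal/mol. The reaction energy is then a reaction energy in electronic energy between the separate, relaxed molecules of the two sides at B3LYP-D3(BJ)/def2-TZVP//B3LYP-D3(BJ)/def2-SVP in the gas phase that comes to -34.2 kcal/mol. Keeping that basis set and changing the functional, one obtains a barrier in electronic energy above the separated molecules at PBE0-D3(BJ)/def2-TZVP//B3LYP-D3(BJ)/def2-SVP in the gas phase that comes to 10.5 kcal/mol. Against the level of the geometry, in electronic energy in the gas phase, the change from B3LYP-D3(BJ)/def2-SVP to PBE0-D3(BJ)/def2-TZVP//B3LYP-D3(BJ)/def2-SVP raises the barrier, counted from the separated molecules, by 4.4 kcal/mol. Alongside stands a reaction energy in electronic energy between the separate, relaxed molecules of the two sides at PBE0-D3(BJ)/def2-TZVP//B3LYP-D3(BJ)/def2-SVP in the gas phase that comes to -41.3 kcal/mol. The next level returns to the basis set of the optimisation, and the single points lead to a barrier in electronic energy above the separated molecules at ωB97X-D/def2-SVP//B3LYP-D3(BJ)/def2-SVP in the gas phase that comes to 10.8 kcal/mol. Here in electronic energy in the gas phase, the change from B3LYP-D3(BJ)/def2-SVP to ωB97X-D/def2-SVP//B3LYP-D3(BJ)/def2-SVP raises the barrier, counted from the separated molecules, by 4.8 kcal/mol. For the two sides of the step this level has a reaction energy in electronic energy between the separate, relaxed molecules of the two sides at ωB97X-D/def2-SVP//B3LYP-D3(BJ)/def2-SVP in the gas phase that comes to -45.0 kcal/mol. The remaining level differs from the level of the geometry in both functional and basis set, and its result is a barrier in electronic energy above the separated molecules at M06-2X/6-31G(d)//B3LYP-D3(BJ)/def2-SVP in the gas phase that comes to 10.7 kcal/mol. Correspondingly, in electronic energy in the gas phase, the change from B3LYP-D3(BJ)/def2-SVP to M06-2X/6-31G(d)//B3LYP-D3(BJ)/def2-SVP raises the barrier, counted from the separated molecules, by 4.6 kcal/mol. What is the reaction energy in this last case? The single points on the minima provide a reaction energy in electronic energy between the separate, relaxed molecules of the two sides at M06-2X/6-31G(d)//B3LYP-D3(BJ)/def2-SVP in the gas phase that comes to -49.8 kcal/mol.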